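`[F:2][C:7][F:4].CC(C)(Br)[C:3]#[CH:5]`

Two new bonds, C7-C5 and C7-C3, form in `[F:2][C:7][F:4].CC(C)(Br)[C:3]#[CH:5]>>CC(C)(Br)[C:3]1=[CH:5][C@:7]1([F:2])[F:4]`, and no drawn bond breaks. Both new bonds start at C7, the carbon of the carbene `[F:2][C:7][F:4]`, which carries F2 and F4. They end on the two carbons of the alkyne `[CH:5]#[C:3]C(C)(C)Br`. Of these, C5 bears a hydrogen, and C3 bears the carbon that holds the bromine and two methyl groups. That substituent carbon shows no drawn change in the step. The bond C5-C3 is drawn triple in `C#CC(C)(C)Br` and double in the product. The product `CC(C)(Br)C1=CC1(F)F` holds a three-membered ring. As drawn, from left to right, this step is an addition of a singlet carbene to an alkyne (a cyclopropene forms).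

How high is the barrier of this step? From which point on the path is it counted, and what happens to the number when the level of theory changes on the same geometries? One saddle point can carry several numbers, all of them correct. Energies are given in electronic energy at ωB97M-V/def2-TZVP//B3LYP-D3(BJ)/def2-SVP in the gas phase, unless something else is named, and a barrier is counted from the separated molecules. Counted in this way, the step has a barrier of 12.3 kcal/mol in electronic energy above the separated molecules at ωB97M-V/def2-TZVP//B3LYP-D3(BJ)/def2-SVP in the gas phase.

The separated molecules are one possible zero. The two partners also form a complex, and this minimum is a starting point of its own. From that zero, the same saddle point has a barrier of 14.9 kcal/mol in electronic energy above the complex of the two partners at ωB97M-V/def2-TZVP//B3LYP-D3(BJ)/def2-SVP in the gas phase. The distance between the two zeros can also be read at the level on which the geometries were optimised. Counted from the complex of the two partners the barrier in electronic energy at B3LYP-D3(BJ)/def2-SVP in the gas phase is 4.4 kcal/mol higher than counted from the separated molecules. The depth of the complex is no sharp number here: in a double-zeta basis close partners borrow each other's basis functions, and that lowers both the complex and the transition state by a few kcal/mol against the separated molecules.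

The next question concerns the level of theory, with all structures held as they are. The barrier in electronic energy above the separated molecules in the gas phase, always with the saddle point and the minima on both sides as optimised at B3LYP-D3(BJ)/def2-SVP, comes to 6.1 kcal/mol at B3LYP-D3(BJ)/def2-SVP, 7.8 kcal/mol at M06-2X/6-31G(d), 10.5 kcal/mol at M06-2X/def2-TZVP and 12.3 kcal/mol at ωB97M-V/def2-TZVP. Two of these values can be set directly against the level of the geometries. For the first pair, going from B3LYP-D3(BJ)/def2-SVP to M06-2X/6-31G(d)//B3LYP-D3(BJ)/def2-SVP, in electronic energy in the gas phase, raises the barrier, counted from the separated molecules, by 1.7 kcal/mol. For the second pair, going from B3LYP-D3(BJ)/def2-SVP to M06-2X/def2-TZVP//B3LYP-D3(BJ)/def2-SVP, in electronic energy in the gas phase, raises the barrier, counted from the separated molecules, by 4.4 kcal/mol.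

What remains is where the step leads. The path has a reaction energy in electronic energy between the minima at the two ends of the path at B3LYP-D3(BJ)/def2-SVP in the gas phase that comes to -53.4 kcal/mol. The step shows a reaction energy in electronic energy between the minima at the two ends of the path at ωB97M-V/def2-TZVP//B3LYP-D3(BJ)/def2-SVP in the gas phase that comes to -49.0 kcal/mol.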